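The formyl member: `C1C[N+:5]([O-:8])=[CH:6]C1.C/[CH:7]=[CH:2]/C=O>>C[C@@H:7]1[O:8][N:5]2CCC[C@H:6]2[C@H:2]1C=O`. The methyl member: `C1C[N+:5]([O-:8])=[CH:6]C1.C/[CH:2]=[CH:7]/C>>C[C@@H:2]1[C@@H:6]2CCC[N:5]2[O:8][C@H:7]1C`. The pair shown is made of two reactions of a single class: each time, from left to right as drawn, a 1,3-dipolar cycloaddition of a nitrone to an alkene.

The single change between the two structures is the group on C2: a formyl group in the formyl member, a methyl group in the methyl member. On the left-hand side of each reaction stand two molecules. One is common to both members: a ring of five atoms, four carbons and N5, with a double bond between N5 and C6 and with O8 attached to N5; N5 carries a positive formal charge and O8 a negative one. The other is an open-chain alkene with its double bond between C2 and C7, and C7 bears a methyl group. On the right-hand side of each reaction stands one neutral molecule with two rings of five atoms, fused at N5 and C6. The right-hand side has two bonds that the left-hand side lacks, C6-C2 and O8-C7, and these close the new ring of O8, N5, C6, C2 and C7. C6-N5 drops to a single bond, and C2-C7 drops to a single bond. The changed group stands directly on C2 on both sides: on the left-hand side C2 is an alkene carbon, and on the right-hand side it is a ring atom bonded to C6 and C7.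

Both reaction energies are defined alike: the difference between the separate, relaxed molecules of the two sides, with the left-hand side subtracted; the structures of reactants and products were optimised once, at B3LYP-D3(BJ)/def2-SVP, and both levels use them; lower means more negative or less positive, and a lower member is named only where the two differ by more than 1.0 kcal/mol; the reaction energies compared are electronic ones, for the gas phase. At M06-2X/def2-TZVP the reaction energy of the formyl member is -27.1 kcal/mol and that of the methyl member -31.3 kcal/mol; the two differ by 4.2 kcal/mol, with the methyl member the lower. At ωB97M-V/def2-TZVP the formyl member shows a reaction energy of -28.7 kcal/mol, the methyl member one of -33.0 kcal/mol: a difference of 4.3 kcal/mol, and the methyl member lies lower. The methyl member's reaction energy less the formyl member's equals the energy of an exchange on paper, in which the methyl member's reaction runs forwards and the formyl member's backwards. As the level changes, the formyl member's reaction energy shifts by -1.6 kcal/mol, the methyl member's by -1.7 kcal/mol; that takes the difference from -4.2 kcal/mol to -4.3 kcal/mol: a change of 0.1 kcal/mol. From 643 reactions of this class 534 pairs were formed and counted: the median shift of a reaction energy is 1.7 kcal/mol in size, the median change of a difference 0.3 kcal/mol; eight in ten differences change by 0.6 kcal/mol or less; of 381 pairs with a lower member at M06-2X/def2-TZVP, that member is still the lower at ωB97M-V/def2-TZVP in 357, the other one in none, and the call is too close in 24; this pair is one of the pairs counted for the class. For a pair of the class that was not counted, the difference at M06-2X/def2-TZVP is kept as the estimate at ωB97M-V/def2-TZVP, with 0.6 kcal/mol either way covering eight cases out of ten; the ranking is kept in 357 of 381 ranked pairs; for a single reaction energy the median shift is 1.7 kcal/mol: at least twice a difference's 0.3 kcal/mol; the counts compare one setting with the other and give no verdict on either level. For this pair the rule is off by 0.1 kcal/mol, a miss within the 0.6 kcal/mol that covers eight pairs in ten; the ranking is the same both times: the methyl member lies lower at M06-2X/def2-TZVP and at ωB97M-V/def2-TZVP.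

How often such an estimate holds was counted on some computed cases of the class; for further cases it may hold less often.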